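`C#[C:2][C:3](=O)C(C)(C)O.[CH2:9]=[CH2:8]`

The bonds to be made are C8-C3 and C9-C2, and the bond to be broken is C3-C2, all in the drawn reaction `C#[C:2][C:3](=O)C(C)(C)O.[CH2:9]=[CH2:8]>>C#[C:2][CH2:9][CH2:8][C:3](=O)C(C)(C)O`. Sorted by what happens to the bonds, this step stands with steps that start from two molecules, from a public data set, recomputed at one level, in which likewise two carbon-carbon bonds form, a carbon-carbon bond breaks and a carbon-carbon double bond becomes a single bond. The sorting looks at the changing bonds and at which of them share an atom, at nothing beyond in the molecules; the members hold up to 10 non-hydrogen atoms.

One partner is a ketone whose carbonyl carbon, C3, carries two carbon substituents. On one side stands C2, the inner carbon of a terminal alkyne, triply bonded to the end carbon and singly bonded to C3. On the other side stands a carbon that holds two methyl groups and a hydroxy group besides its bond to C3. The other partner is ethene, whose two methylene ends, C8 and C9, are joined by a double bond. Each of C8 and C9 bears two hydrogens and nothing else. The bond that breaks, C3-C2, is the link between the carbonyl group and the alkyne; C8 bonds at the carbonyl end of that link and C9 at the alkyne end. C8-C9 drops to a single bond in the same step. At the saddle point the reacting atoms C2, C3, C8 and C9 form a ring of four atoms. New in the product is a chain of two methylene groups between the alkyne and the ketone: C2 now bears C9, and C3 now bears C8.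

Measured from the separated molecules, the two barriers share one level, B3LYP-D3(BJ)/def2-SVP in the gas phase, which also gave geometries and harmonic frequencies; in this class two molecules meet at the saddle point. No vibration is ever at rest; what all of them keep at absolute zero is the zero-point energy, and its change enters the barrier. +0.8 kcal/mol: that is the correction of this step, whose barrier is 51.8 kcal/mol in electronic energy and 52.6 kcal/mol with zero-point energy. 186 steps of the class are counted: their median correction is +0.9 kcal/mol, and four of five run from +0.1 kcal/mol to +1.5 kcal/mol; this step's correction lies inside that range. With 0.9 kcal/mol added, the electronic barrier met the barrier with zero-point energy within 0.8 kcal/mol in at least four of five counted steps; the same serves for a further step of the class. For this step the sum is 52.7 kcal/mol, the computed barrier 52.6 kcal/mol: a gap of 0.1 kcal/mol, inside the margin.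

How often such an estimate holds was counted on some computed cases of the class; for further cases it may hold less often.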